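A benzene ring joined directly to a triazole ring: that pairing sits at the heart of each of today's molecules. In each the step is a turn around the bond linking two aromatic rings, through the plane. I want to read each drawing carefully first and only then turn to the energies. The source of both geometries and energies is OrbMol v2, a neural network potential. No bond forms or breaks in any of them, and start and end share the same drawing. Each case gets the same treatment in these notes: the rings, what hangs off them, the atoms at the axis, then the pass over the top.

First up is `C=CCn1c(S)nnc1-c1ccc([NH:1][c:5]2ccc[cH:2][c:4]2-[c:3]2[n:6](CC=C)c(S)n[n:7]2)cc1`, case A. The bond C4-C3 ties the benzene ring to a triazole, which carries an allyl group on N6 and a sulfanyl group on its neighbouring carbon. N1 is an amine nitrogen leading to a second benzene ring, and the opposite edge of that ring holds a second allyl triazole with its own sulfanyl group. Next to the axis of case A, C2 bears a hydrogen, C5 bears a nitrogen substituent, N7 is bare and N6 bears a methylene carbon. At the saddle point C5 of case A faces N7 and C2 faces N6. Where C5 of case A passes N7, the nearest approach is N1···N7 at 2.77 Å. The angle between the two ring planes of case A goes from about 60° in the first minimum to 1° in the transition structure and to about 55° in the second minimum.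

Next is `C[CH2:12][c:15]1nn[c:10]([N:9]2CCC(c3ccccc3)CC2)[n:11]1-[c:14]1[c:8](F)ccc[cH:16]1`, case B. Here the triazole joins the benzene ring through its ring nitrogen N11, giving N11-C14 as the axis. An ethyl group hangs from C15, and N9 on C10 belongs to a piperidine ring holding a phenyl group at its far end. Of the four atoms beside the axis of case B, C10 bears a nitrogen substituent, C15 bears a methylene carbon, C16 bears a hydrogen and C8 bears a fluorine. Going through the plane brings C15 of case B past C16 and C10 past C8. Where C15 of case B passes C16, the nearest approach is H12···H16 at 1.85 Å. The angle between the two ring planes of case B is about 70° in the first minimum, 7° in the transition state and about 75° in the second minimum. A turn about C10-N9 of case B comes with the motion.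

Last comes `C[CH2:22][n:24]1nc[n:17][c:20]1-[c:23]1[c:21]([NH:19]CC2=NCCN2)ccc[cH:25]1`, case C. The axis C20-C23 links a triazole carbon to a benzene carbon. An ethyl group sits on N24, while N19 carries a hydrogen and leads through a methylene link to a five-membered imidazoline ring. Next to the axis of case C, N24 bears a methylene carbon, N17 is bare, C21 bears a nitrogen substituent and C25 bears a hydrogen. In the flat form of case C N24 lines up with C25, and N17 with C21. Where N24 of case C passes C25, H22···H25 closes to 1.87 Å at the saddle. The angle between the two ring planes of case C is about 55° in the first minimum, 1° in the transition structure and about 40° in the second minimum. A turn about C21-N19 of case C comes with the motion.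

With the drawings read, how do the barriers rank across the set? The measure is gas-phase electronic energy, from the starting minimum. The first entry in my table is a saddle point 11.8 kcal/mol above the start for case A. Below it I write a saddle point 20.0 kcal/mol above the start for case B, and then a barrier of 3.4 kcal/mol for case C. A single starting conformer stands behind each barrier. Counted from the start, the final form of case A is 2.0 kcal/mol higher. The step of case B ends 1.6 kcal/mol above its start. End minus start of case C is 0.3 kcal/mol, too little to call one the lower. The barriers rise in the order case C, case A, case B. Now a note on where these energies come from. The potential was built to copy ωB97M-V with def2-TZVPD. Before I read across the set, some cautions go in the margin. These are different molecules, so a gap in barrier need not come from the axis alone. Each pair of rings carries its own substituents, and each tail away from the axis is its own as well. A single saddle point was computed per molecule, and others may exist.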